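`CC(C)(F)[C:5]#[CH:3].C[S:9][OH:2]>>CC(C)(F)/[CH:5]=[CH:3]/[S@:9](C)=[O:2]`

`CC(C)(c1cccc(Cl)c1)[C:5]#[CH:3].C[S:9][OH:2]>>CC(C)(c1cccc(Cl)c1)/[CH:5]=[CH:3]/[S@:9](C)=[O:2]`

Each of the two reactions drawn here, read from left to right, is a syn addition of a sulfenic acid to an alkyne over five centres, giving the vinyl sulfoxide.

The fluoro member and the 3-chlorophenyl member share one sulfenic acid, `C[S:9][OH:2]`, in which a methyl group sits on S9, S9 carries O2, and O2 carries H2. Each of them also has a terminal alkyne as its partner. In that alkyne, C3 is the end carbon and keeps its own hydrogen throughout, while C5 is the inner carbon, bonded to a saturated carbon that carries two methyl groups. Two bonds form, C5-H2 and C3-S9, and one breaks, O2-H2. C5-C3 is drawn triple in the alkyne and double in the product. The sulfur-oxygen bond is drawn single in the acid and double in the product. The one group that is changed stands on the saturated carbon: a fluorine atom in the fluoro member, and in the 3-chlorophenyl member a benzene ring attached through one ring carbon, with chlorine at the meta position. That saturated carbon is bonded to C5, and none of its own bonds forms or breaks, so the changed group sits next to a reacting atom. Each product is a vinyl sulfoxide: S9 bears the methyl group, O2 and C3, and C5 bears the former H2 and the saturated carbon. H2 and S9 stand on the same side of the new double bond.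

The numbers compared are electronic energies in the gas phase; no lower barrier is named where the two lie within 1.0 kcal/mol; both levels use one set of geometries, optimised at B3LYP-D3(BJ)/def2-SVP; for either member a barrier is the height above the separated molecules. At M06-2X/def2-TZVP, the fluoro member has a barrier of 12.3 kcal/mol and the 3-chlorophenyl member one of 15.7 kcal/mol, a gap of 3.4 kcal/mol with the fluoro member as the lower. The barriers at ωB97M-V/def2-TZVP are 11.6 kcal/mol for the fluoro member and 14.7 kcal/mol for the 3-chlorophenyl member; the fluoro member's is the lower by 3.1 kcal/mol. The barriers move by -0.7 kcal/mol for the fluoro member and by -1.0 kcal/mol for the 3-chlorophenyl member between M06-2X/def2-TZVP and ωB97M-V/def2-TZVP; the gap between the two, counted as the 3-chlorophenyl member's barrier less the fluoro member's, changes from +3.4 kcal/mol to +3.1 kcal/mol, by 0.3 kcal/mol. With 217 pairs of 172 reactions of this class counted, the same change of level moves a barrier by 0.7 kcal/mol in the median and a pair's gap by 0.2 kcal/mol, sizes without sign; eight of ten gaps move by 0.4 kcal/mol or less; counted over the 104 pairs whose gap is called at M06-2X/def2-TZVP: the same order at ωB97M-V/def2-TZVP in 95, the other order in none, too close to call in 9; this pair is among those counted. For a further pair of this class, the estimate of the gap at ωB97M-V/def2-TZVP is the gap at M06-2X/def2-TZVP, to within 0.4 kcal/mol in eight cases of ten; the barriers themselves move at least twice as far: 0.7 kcal/mol in the median against 0.2 kcal/mol; the 0.4 kcal/mol comes from the spread of the gaps' moves and says nothing of the error of either level. The gap of this pair moves by 0.3 kcal/mol, which lies within the 0.4 kcal/mol that covers eight cases of ten; and the order stands: the lower barrier is the fluoro member's at M06-2X/def2-TZVP and at ωB97M-V/def2-TZVP.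

How often such an estimate holds was counted on some computed cases of the class; for further cases it may hold less often.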